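Five reacting atoms form the ring at the saddle point of `[N-:1]=[N+:7]=[O:9].CC(=O)N(C)C[C:3]#[CH:8]>>CC(=O)N(C)C[c:3]1[n:1][n:7][o:9][cH:8]1`: N1, N7 and O9 of `[N-:1]=[N+:7]=[O:9]`, and C3 and C8 of `[CH:8]#[C:3]CN(C)C(C)=O`. N1 is the terminal nitrogen with the negative formal charge, N7 is the central nitrogen with the positive one, and O9 closes the other end of that chain. C8 is the alkyne carbon that bears hydrogen, and C3 bears the methylene group on the amide nitrogen. Two bonds form, N1-C3 and O9-C8, and the drawn product is a ring of five atoms with the methylene group on C3. The triple bond C8-C3 ends as a ring bond, and the double bonds O9-N7 and N7-N1 end as ring bonds too. The step drawn here, read from left to right, is a 1,3-dipolar cycloaddition of nitrous oxide to an alkyne.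

The saddle point and the minima on both sides were optimised at B3LYP-D3(BJ)/def2-SVP, and each other level below is a single point on those geometries. How high is the barrier, level by level? What reaction energy does each level assign? How far does each barrier lie from the value at the geometry's own level? Unless the sentence names something else, read every energy as electronic energy at B3LYP-D3(BJ)/def2-SVP in the gas phase and every barrier as measured from the separated molecules.

For the starting value, the calculation gives a barrier of 22.2 kcal/mol in electronic energy above the separated molecules at B3LYP-D3(BJ)/def2-SVP in the gas phase. The first single point leaves off the dispersion term and keeps the basis set. It returns a barrier of 26.4 kcal/mol in electronic energy above the separated molecules at B3LYP/def2-SVP//B3LYP-D3(BJ)/def2-SVP in the gas phase. Another functional on that basis set yields a barrier of 26.6 kcal/mol in electronic energy above the separated molecules at ωB97X-D/def2-SVP//B3LYP-D3(BJ)/def2-SVP in the gas phase. The next pair of levels puts one functional on two basis sets. Its first member gives a barrier of 25.8 kcal/mol in electronic energy above the separated molecules at M06-2X/6-31G(d)//B3LYP-D3(BJ)/def2-SVP in the gas phase. Its second member gives a barrier of 30.8 kcal/mol in electronic energy above the separated molecules at M06-2X/def2-TZVP//B3LYP-D3(BJ)/def2-SVP in the gas phase. Last in the series stands a barrier of 24.9 kcal/mol in electronic energy above the separated molecules at PBE0-D3(BJ)/def2-TZVP//B3LYP-D3(BJ)/def2-SVP in the gas phase.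

Now the reaction energies, in the order of the barriers. The geometry's own level has a reaction energy that comes to -48.1 kcal/mol in electronic energy between the separate, relaxed molecules of the two sides at B3LYP-D3(BJ)/def2-SVP in the gas phase. The first single point has a reaction energy that comes to -43.8 kcal/mol in electronic energy between the separate, relaxed molecules of the two sides at B3LYP/def2-SVP//B3LYP-D3(BJ)/def2-SVP in the gas phase. Next comes a reaction energy that comes to -51.4 kcal/mol in electronic energy between the separate, relaxed molecules of the two sides at ωB97X-D/def2-SVP//B3LYP-D3(BJ)/def2-SVP in the gas phase. The pair of basis sets brings a reaction energy that comes to -54.8 kcal/mol in electronic energy between the separate, relaxed molecules of the two sides at M06-2X/6-31G(d)//B3LYP-D3(BJ)/def2-SVP in the gas phase. Its partner brings a reaction energy that comes to -45.2 kcal/mol in electronic energy between the separate, relaxed molecules of the two sides at M06-2X/def2-TZVP//B3LYP-D3(BJ)/def2-SVP in the gas phase. The series closes with a reaction energy that comes to -50.0 kcal/mol in electronic energy between the separate, relaxed molecules of the two sides at PBE0-D3(BJ)/def2-TZVP//B3LYP-D3(BJ)/def2-SVP in the gas phase.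

The shifts against the geometry's own level run through the levels once more. The dispersion term comes first: at B3LYP-D3(BJ)/def2-SVP, in electronic energy, the D3(BJ) dispersion term lowers the barrier, counted from the separated molecules, by 4.2 kcal/mol. For the next single point, from B3LYP-D3(BJ)/def2-SVP to ωB97X-D/def2-SVP//B3LYP-D3(BJ)/def2-SVP the barrier, counted from the separated molecules, rises by 4.4 kcal/mol; both barriers are in electronic energy in the gas phase. The pair of basis sets then stands in turn. With its first member, from B3LYP-D3(BJ)/def2-SVP to M06-2X/6-31G(d)//B3LYP-D3(BJ)/def2-SVP the barrier, counted from the separated molecules, rises by 3.6 kcal/mol; both barriers are in electronic energy in the gas phase. With its second member, from B3LYP-D3(BJ)/def2-SVP to M06-2X/def2-TZVP//B3LYP-D3(BJ)/def2-SVP the barrier, counted from the separated molecules, rises by 8.6 kcal/mol; both barriers are in electronic energy in the gas phase. For the last level of the series, from B3LYP-D3(BJ)/def2-SVP to PBE0-D3(BJ)/def2-TZVP//B3LYP-D3(BJ)/def2-SVP the barrier, counted from the separated molecules, rises by 2.7 kcal/mol; both barriers are in electronic energy in the gas phase.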